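`CC(C)(C)C=[C:6]=[O:4].C[C:1](Cl)=[C:8]=O`

Which bonds have to be made and which broken among C1, C6, C8 and O4? Read them off the reaction as drawn: `CC(C)(C)C=[C:6]=[O:4].C[C:1](Cl)=[C:8]=O>>CC(C)(C)/C=[C:6]1\[O:4][C:8](=O)[C@@:1]1(C)Cl`. The step drawn here, read from left to right, is a [2+2] cycloaddition of two ketenes to a 4-alkylidene beta-lactone (the diketene type).

Take the left-hand molecule, `CC(C)(C)C=[C:6]=[O:4]`. It is a ketene: C6 is the central carbon of two adjacent double bonds, with O4 on one side and, on the other, a carbon that bears a hydrogen and a tert-butyl group. Now look at its partner, `C[C:1](Cl)=[C:8]=O`, also a ketene. Here C8 is the central carbon, with its own oxygen on one side and C1 on the other, and C1 carries a methyl group and a chlorine.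

What has to happen between these two molecules? Two bonds form. C1-C6 joins the carbon with the methyl group and the chlorine to the central carbon of the tert-butyl ketene. C8-O4 joins the central carbon of the chlorinated ketene to the oxygen of the tert-butyl ketene. Does anything break outright? Nothing does: C1-C8 drops to a single bond, and C6-O4 drops to a single bond.

What do you have at the end? You have a new four-membered ring of C1, C6, O4 and C8. C1 now bears the methyl group, the chlorine, C6 and C8. C8 keeps its carbonyl oxygen, O4 links C6 to C8, and C6 keeps its double bond to the carbon with the tert-butyl group, now outside the ring.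

Electronic energies in the gas phase, barriers from the separated molecules; both levels on geometries from B3LYP-D3(BJ)/def2-SVP. The barrier of this step: 19.1 kcal/mol at M06-2X/def2-TZVP; 18.1 kcal/mol at ωB97M-V/def2-TZVP; the move, -1.0 kcal/mol. Eight of ten of the 266 steps of its class computed alike show a move between -1.8 kcal/mol and -0.3 kcal/mol, with a median of -0.9 kcal/mol: this step lies inside that span. In eight of ten or more of these steps the class's median, added to the barrier at M06-2X/def2-TZVP, gave the barrier at ωB97M-V/def2-TZVP to within 0.9 kcal/mol: on a next step of the class computed alike allow for that much. Tried on this step: 18.2 kcal/mol expected, 18.1 kcal/mol found at ωB97M-V/def2-TZVP: off by 0.1 kcal/mol, inside the allowance.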